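The bonds to be broken in `O=[C:6]1[CH2:4][C@@H:5](c2cccc(C(F)(F)F)c2)[O:3]1>>O=[C:6]=[O:3].FC(F)(F)c1cccc([CH:5]=[CH2:4])c1` are C4-C6 and C5-O3, and the bonds that change in order are C4-C5 and O3-C6. The step drawn here, read from left to right, is a loss of carbon dioxide from a beta-lactone ([2+2] cycloreversion to an alkene). The reactant, `O=[C:6]1[CH2:4][C@@H:5](c2cccc(C(F)(F)F)c2)[O:3]1`, holds a four-membered ring made up of C6, C4, C5 and O3. C6 is the carbonyl carbon: it bears an exocyclic oxygen through a double bond and has single bonds to C4 and O3 within the ring. C4 is a methylene carbon with two hydrogens, and it links C6 to C5. C5 is the one stereocentre of the molecule, and it bears a hydrogen and a phenyl ring in addition to its ring bonds to C4 and O3. That phenyl ring carries a trifluoromethyl group meta to C5, and none of its bonds stands among those that change. O3 is the ring oxygen, singly bonded to C5 and to C6. C4-C6 breaks, which parts the methylene carbon from the carbonyl carbon. C5-O3 breaks, which parts the ring oxygen from the carbon bearing the aryl group. These two ring bonds share no atom, so the ring comes apart into two fragments. One fragment is `O=[C:6]=[O:3]`: O3-C6 rises to a double bond, and C6 now bears two doubly bonded oxygens. The other is `[CH2:4]=[CH:5]c1cccc(C(F)(F)F)c1`: C4-C5 rises to a double bond, C4 is now a methylene end, and C5 bears its hydrogen and the aryl ring and is no longer a stereocentre. Both barriers are electronic energies in the gas phase, counted from the reactant at its lowest located minimum, on geometries from B3LYP-D3(BJ)/def2-SVP. This step's barrier reads 33.5 kcal/mol at B3LYP-D3(BJ)/def2-SVP and 29.9 kcal/mol at B3LYP-D3(BJ)/def2-TZVP, a move by -3.6 kcal/mol. Eight of ten of the 166 steps of its class computed alike show a move between -3.9 kcal/mol and -2.3 kcal/mol, with a median of -3.1 kcal/mol: this step lies inside that span. For a next step of this class computed alike: add the class's median to the barrier at B3LYP-D3(BJ)/def2-SVP and allow for 0.8 kcal/mol: so near the sum came to the barrier at B3LYP-D3(BJ)/def2-TZVP in eight of ten or more of these steps. For this step the sum is 30.4 kcal/mol and the barrier at B3LYP-D3(BJ)/def2-TZVP 29.9 kcal/mol: 0.5 kcal/mol apart, within the allowance. With the geometries unchanged, a better level, ωB97M-V/def2-TZVP, gives this step a barrier of 40.4 kcal/mol.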